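Which bonds have to be made and broken, label by label, in `C[C:5](=[CH2:4])[C-:3](c1ccccc1F)[N+:7](C)=[CH2:1]>>C[C:5]1=[C:3](c2ccccc2F)[N:7](C)[CH2:1][CH2:4]1`? The step drawn here, read from left to right, is a 1,5-electrocyclisation of a C-vinyl azomethine ylide. Read the left side, and you have an open chain with an aryl ring on it. C3 carries the formal negative charge and N7 the formal positive charge. N7 is double-bonded to the methylene end C1, C5 is double-bonded to the methylene end C4, and C3 stands between C5 and N7. What sits on these atoms? C5 bears a methyl group, C3 bears an ortho-fluorophenyl group, and N7 bears a methyl group. Now you turn to the right side: a neutral molecule with a five-membered ring made of N7, C3, C5, C4 and C1. Which bond is new? C1-C4 forms, and it is the one sigma bond that the product has and the reactant lacks. Which bonds are gone? As drawn, none is gone outright: no atom loses a partner. N7-C1 drops to a single bond. C5-C4 drops to a single bond. C3-C5 rises to a double bond, the one carbon-carbon double bond of the new ring. The formal charges on C3 and N7 are gone from the drawing. The geometries come from B3LYP-D3(BJ)/def2-SVP and stay the same at both levels; by reaction energy is meant the difference between the reactant and the product, each at its lowest located minimum; the energies are electronic, in the gas phase. At B3LYP-D3(BJ)/def2-SVP this step's reaction energy is -42.9 kcal/mol; at B3LYP-D3(BJ)/def2-TZVP it is -40.4 kcal/mol, a shift of +2.5 kcal/mol. Within the class, over 169 counted steps, the median shift is +2.8 kcal/mol, with eight of ten between +2.3 kcal/mol and +3.8 kcal/mol; this step, one of those counted, lies inside that span. With a further step of this class in hand, its reaction energy at B3LYP-D3(BJ)/def2-SVP plus 2.8 kcal/mol stands for the one at B3LYP-D3(BJ)/def2-TZVP, usually to within 1.0 kcal/mol (how far that span reaches from its median); that margin is on the change of level alone. This step by the rule: -42.9 kcal/mol plus 2.8 kcal/mol comes to -40.1 kcal/mol; the calculation at B3LYP-D3(BJ)/def2-TZVP has -40.4 kcal/mol; the difference, 0.3 kcal/mol, is inside the margin; the rule aside, 2.5 kcal/mol separates the value at B3LYP-D3(BJ)/def2-SVP from the value at B3LYP-D3(BJ)/def2-TZVP.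

How often such an estimate holds was counted on some computed cases of the class; for further cases it may hold less often.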